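The frontier orbitals of the two molecules in `COC(=O)C[N+:8](=[CH2:5])[O-:2].N#CC[N:9]=[CH2:1]>>COC(=O)C[N:8]1[CH2:5][N:9](CC#N)[CH2:1][O:2]1` are the place to start, and here partner A is `[CH2:5]=[N+:8]([O-:2])CC(=O)OC`, which bears O2, C5 and N8, and partner B is `[CH2:1]=[N:9]CC#N`, which bears C1 and N9. For partner A the calculation places the HOMO of partner A at -6.3 eV at B3LYP-D3(BJ)/def2-SVP, beside the LUMO of partner A at -0.9 eV at B3LYP-D3(BJ)/def2-SVP. Partner B has the HOMO of partner B at -7.8 eV at B3LYP-D3(BJ)/def2-SVP, beside the LUMO of partner B at -1.2 eV at B3LYP-D3(BJ)/def2-SVP. Which pairing of a filled with an empty orbital is the closer one? The gap from the HOMO of partner A to the LUMO of partner B at B3LYP-D3(BJ)/def2-SVP, 5.1 eV, is smaller than the gap from the HOMO of partner B to the LUMO of partner A at B3LYP-D3(BJ)/def2-SVP, 6.9 eV.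

As drawn, from left to right, this step is a 1,3-dipolar cycloaddition of a nitrone to an imine.

What has to change in the drawing? Two bonds form: C5-N9 joins the methylene end of partner A to the imine nitrogen of partner B, and O2-C1 joins the oxygen of partner A to the methylene end of partner B. C5-N8 and N9-C1 each drop to a single bond. The product is `COC(=O)C[N:8]1[CH2:5][N:9](CC#N)[CH2:1][O:2]1`, a five-membered ring of N8, C5, N9, C1 and O2. The reacting atoms carry few groups: a methylene with the ester group stands on N8, and the cyanomethyl group stands on N9.

Which way does charge move as the partners meet? By bond order is meant the Wiberg bond order in the IAO basis, by charge the IAO charge, at B3LYP-D3(BJ)/def2-SVP. In the calculation, partner A has given up 0.04 e of charge at the transition state, and partner B has taken up 0.04 e of charge at the transition state.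

How long are the new bonds at the saddle point? The optimised structure has lengths of 1.98 Å for C5-N9 and 2.03 Å for O2-C1 at the transition state. The closed ring has C5-N9 measuring 1.47 Å at the product end of the path and O2-C1 measuring 1.45 Å. The shape of the transition state is endo.

How far has each new bond come? The structure carries a C5-N9 bond order of 0.44 at the transition state and an O2-C1 bond order of 0.41. C5-N9 has covered 44% of the way to its product bond order, and O2-C1 has covered 42% of the way to its product bond order. Does one of the two stand apart? At the transition state, C5-N9 and O2-C1 are about equally far along.

And the old bonds at this point? The saddle point has a C5-N8 bond order of 1.37 at the transition state, an N9-C1 bond order of 1.52 and an N8-O2 bond order of 1.15.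

Where between the two ends does this structure lie? The two forming bonds have made 43% of their change in bond order on average, and the transition state is central. What does the path look like around it? The path has a single stage, and the saddle point has a single imaginary frequency of 426i cm-1.

How high is the barrier? Energies now enter, and unless something else is named, barriers are counted from the separated molecules and given in electronic energy, in the gas phase, at PBE0-D3(BJ)/def2-SVP//B3LYP-D3(BJ)/def2-SVP. Starting from the two partners apart, the calculation finds a barrier of -0.2 kcal/mol at PBE0-D3(BJ)/def2-SVP//B3LYP-D3(BJ)/def2-SVP in the gas phase, in electronic energy, above the separated molecules.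

A second count comes to a barrier of 13.8 kcal/mol at PBE0-D3(BJ)/def2-SVP//B3LYP-D3(BJ)/def2-SVP in the gas phase, in electronic energy, above the complex of the two partners.

The depth of the complex is no sharp number here: in a double-zeta basis close partners borrow each other's basis functions, and that lowers both the complex and the transition state by a few kcal/mol against the separated molecules.

The minus sign means that the saddle point lies below the separated molecules, which first bind to a complex 14.0 kcal/mol below them.

Where does the step end, once the ring is closed? The step arrives at a reaction energy of -35.8 kcal/mol at PBE0-D3(BJ)/def2-SVP//B3LYP-D3(BJ)/def2-SVP in the gas phase, in electronic energy, between the separate, relaxed molecules of the two sides. On the same geometries the more reliable ωB97M-V/def2-TZVP gives this step a reaction energy of -30.2 kcal/mol. ωB97M-V/def2-TZVP also gives this step a barrier of 18.8 kcal/mol above the complex of the two partners, though it may overshoot there.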